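`C/[C:3](=[CH:8]/[C:6](C(F)(F)F)=[O:5])[O:2][C:7](=O)c1ccc(Br)cc1`

Start with what sits around the atoms that react. C3 carries a methyl group and O2, and a double bond joins it to C8. C8 bears one hydrogen and links C3 to C6. C6 is a ketone carbon with O5 as its carbonyl oxygen, and it carries a trifluoromethyl group. O2 is also bonded to C7, the carbonyl carbon of an ester, and C7 carries its own carbonyl oxygen and a benzene ring with a bromine atom para to the point of attachment. The reactant is `C/[C:3](=[CH:8]/[C:6](C(F)(F)F)=[O:5])[O:2][C:7](=O)c1ccc(Br)cc1`: a para-bromobenzoate whose oxygen O2 stands on the chain of C3, C8 and C6, with a ketone at the trifluoromethyl end of that chain.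

What happens is a move of the para-bromobenzoyl group, C7 with its carbonyl oxygen and its ring, from one oxygen of the chain to the other. O2-C7 breaks and O5-C7 forms. Along the chain the bonding changes to match: C3-O2 rises to a double bond, C8-C3 drops to a single bond, C6-C8 rises to a double bond, and O5-C6 drops to a single bond.

The product is `C[C:3](/[CH:8]=[C:6](/C(F)(F)F)[O:5][C:7](=O)c1ccc(Br)cc1)=[O:2]`. The methyl group stays on C3, which is now a ketone carbon with O2 as its carbonyl oxygen. The trifluoromethyl group stays on C6, which now carries O5 and, through it, the ester group. C8 keeps its one hydrogen between them. The brominated ring stays on C7. Ketone and ester have swapped ends of the chain, and nothing enters or leaves the molecule: reactant and product are isomers.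

This reaction's class has a card, which rests on 35 reactions of our own computing; each is, as drawn, a 1,5-shift of an acyl group between the two oxygens of an enol ester of a 1,3-dicarbonyl compound, and has a path that joins its two ends; all of them start from an enol formate, acetate or other ester formed at the acetyl group of a 1,3-diketone, or an enol acetate formed at the formyl group of a 3-oxoaldehyde, and have 14 to 23 non-hydrogen atoms in all; this reaction, of which the same holds, is not among them. Energies are electronic energies at ωB97M-V/def2-TZVP//B3LYP-D3(BJ)/def2-SVP in the gas phase; a barrier counts from the minimum at the reactant end of the path. Eight of ten barriers of the card lie between 12.4 kcal/mol and 16.6 kcal/mol; the median, 14.5 kcal/mol, is the estimate for this reaction. Tried on its own members, each left out in turn, the median of the others misses the calculated barrier by 1.1 kcal/mol on the mean; 77% of these estimates lie within two kcal/mol. Computed for this reaction itself, the barrier is 18.0 kcal/mol. This barrier lies over the upper end of the span in which eight of ten of the card's barriers lie. The estimate came out 3.5 kcal/mol too low, a miss larger than the card's mean error of 1.1 kcal/mol. At the saddle point, for O5-C7 eight of ten of the card's reactions have 1.67 Å to 1.78 Å; their median, the estimate, is 1.75 Å, and the calculation gives 1.79 Å, 0.04 Å from it; for O2-C7 eight of ten of the card's reactions have 1.68 Å to 1.80 Å; their median, the estimate, is 1.76 Å, and the calculation gives 1.79 Å, 0.03 Å from it. As judged by how far its bonds have changed, the saddle point is central.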